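What could the forecaster see, and what stayed hidden from it? It saw the structures of the two molecules, the bonds that change, the level, the medium and the question put to it. It saw no number of the calculation: no energy, no length, no bond order, no charge. The step as drawn runs `c1ccc([N+:3](=[CH2:7])[O-:8])cc1.CC(=O)[C:5]#[CH:9]>>CC(=O)[C:5]1=[CH:9][O:8][N:3](c2ccccc2)[CH2:7]1`. The step drawn here, read from left to right, is a 1,3-dipolar cycloaddition of a nitrone to an alkyne. Partner A is `[CH2:7]=[N+:3]([O-:8])c1ccccc1`, which bears N3, C7 and O8, and partner B is `[CH:9]#[C:5]C(C)=O`, which bears C5 and C9.

What can be read off the drawing? In partner A, N3 carries the phenyl group and is bonded to O8 and to the methylene end C7. In partner B, C5 carries the acetyl group and C9 carries a hydrogen, with a triple bond between them. C7-C5 forms and O8-C9 forms, so two new bonds close the ring. C7-N3 drops to a single bond, and C5-C9 ends as a double bond. The product holds a five-membered ring, and the phenyl group stays on N3 while the acetyl group stays on C5.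

How should the two new bonds look at the saddle point? The forecaster reasoned that the acetyl group would polarise partner B and make C9 the electrophilic end. It reasoned that O8 would be the nucleophilic end of the dipole, so the pairing should be a favourable one. The forecaster expected C7-C5 to be the shorter contact, with O8-C9 the more extended one. It thought that the match of oxygen and C9 would moderate the difference between them.

How high should the barrier be, and where should the saddle point sit on the path? The forecaster argued that the phenyl group on N3 would reduce the reactivity of partner A. It reasoned that the forming ring must bend a linear triple bond, and it expected that bending to add to the barrier. The forecaster concluded that both forming bonds would still be extended at the saddle point and that the transition state would be central.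

What does the path look like once it is computed? Along the path the bonds change in one stage. The saddle point on it has a single imaginary frequency of 359i cm-1.

And the two contacts there? At the carbon end the optimised structure has C7-C5 at 2.33 Å at the transition state. The forecast of 2.20 Å for C7-C5 proved 0.13 Å too short, which counts as a hit. At the oxygen end the distance comes to O8-C9 at 1.99 Å. The forecast of 2.40 Å for O8-C9 proved 0.41 Å too long. The finished ring has C7-C5 at 1.51 Å at the product end of the path and O8-C9 at 1.34 Å. Within the motion across the saddle point, C7-C5 makes up 57% of the stretching of the two forming bonds in the imaginary mode, and O8-C9 makes up 43% of the stretching of the two forming bonds in the imaginary mode.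

How far have the bonds come by then? Charges are IAO charges and bond orders are Wiberg bond orders in the IAO basis, at B3LYP-D3(BJ)/def2-SVP. The two new bonds stand at a bond order of 0.26 for C7-C5 at the transition state and a bond order of 0.37 for O8-C9. The bonds present from the start stand at a bond order of 1.43 for C7-N3, a bond order of 2.44 for C5-C9 and a bond order of 1.20 for N3-O8. C7-C5 has made 26% of its change in bond order, and O8-C9 has made 32% of its change in bond order. The two forming bonds have made 29% of their change in bond order on average. Alongside this comes a synchronicity of 0.90 at the transition state. The blind forecast that the transition state would be central does not hold: the saddle point is early.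

Which way does charge move between the partners? Partner A has given up 0.11 e of charge at the transition state, and partner B has taken up 0.11 e of charge at the transition state. On the orbitals, the gap from the HOMO of partner A to the LUMO of partner B at B3LYP-D3(BJ)/def2-SVP, 4.4 eV, is smaller than the gap from the HOMO of partner B to the LUMO of partner A at B3LYP-D3(BJ)/def2-SVP, 5.9 eV.

What does it take to reach the saddle point? The setting, unless another is named: enthalpy, ωB97M-V/def2-TZVP//B3LYP-D3(BJ)/def2-SVP, the gas phase, with a barrier measured from the complex of the two partners. For the deformation of the two molecules, the electronic distortion energy of partner A at B3LYP-D3(BJ)/def2-SVP in the gas phase, 8.0 kcal/mol, and that of partner B, 8.0 kcal/mol, are about the same. Set against this is an electronic interaction energy of -14.9 kcal/mol between the two distorted partners at the transition state at B3LYP-D3(BJ)/def2-SVP in the gas phase. The whole step comes with a reaction energy of -50.2 kcal/mol between the minima at the two ends of the path, in enthalpy at ωB97M-V/def2-TZVP//B3LYP-D3(BJ)/def2-SVP in the gas phase.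

How high is the climb itself? Here one set of structures, the saddle point and the minima on both sides as optimised at B3LYP-D3(BJ)/def2-SVP, gives a barrier in enthalpy above the complex of the two partners in the gas phase of 11.2 kcal/mol at B3LYP-D3(BJ)/def2-SVP, 12.1 kcal/mol at B3LYP/6-31G(d), 13.7 kcal/mol at M06-2X/def2-TZVP, 9.2 kcal/mol at PBE0-D3(BJ)/def2-SVP and 13.4 kcal/mol at ωB97M-V/def2-TZVP. The blind forecast of 16.0 kcal/mol for the barrier in enthalpy above the complex of the two partners at ωB97M-V/def2-TZVP//B3LYP-D3(BJ)/def2-SVP in the gas phase proved 2.6 kcal/mol too high.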